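Start with what you can see on the reacting atoms. In carbamic acid, `O=[C:4](O)[NH2:8]`, C4 is a carbonyl carbon bearing a hydroxyl group and the amino nitrogen N8. In the imine `C/[N:2]=[CH:6]\C`, N2 carries a methyl group, and C6 carries a methyl group and one hydrogen. The step as a whole is `O=[C:4](O)[NH2:8].C/[N:2]=[CH:6]\C>>C[N:2]([C@@H:6](C)[C:4](=O)O)[NH2:8]`. The steps classed with this one are steps that start from two molecules, taken from a public data set and computed anew; they share one pattern of bonds with it: a carbon-carbon bond forms, a nitrogen-nitrogen bond forms, a carbon-nitrogen bond breaks and a carbon-nitrogen double bond becomes a single bond. The sorting looks at the changing bonds and at which of them share an atom, at nothing beyond in the molecules; the members hold up to 10 non-hydrogen atoms.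

So what has to change in your drawing? Four bonds are involved, all among C4, C6, N2 and N8. C4-N8 breaks, and the amino group ends up on the imine nitrogen as N2-N8 forms. C6-C4 forms, joining the imine carbon to the carbonyl carbon, and C6-N2 drops to a single bond. How many atoms make up the ring at the saddle point? Four: C4, C6, N2 and N8 are the ring of reacting atoms there. And what is new in `C[N:2]([C@@H:6](C)[C:4](=O)O)[NH2:8]`? C6 now bears a carboxylic acid group, with C4 as its carbon, and N2 now bears an amino group, through a nitrogen-nitrogen bond that neither reactant has. C6, with its hydrogen, its methyl group, the carboxylic acid group and N2, is a stereocentre, drawn as a single configuration.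

Barriers from the separated molecules, in electronic energy, in the gas phase, on geometries optimised at B3LYP-D3(BJ)/def2-SVP. From B3LYP/def2-SVP to B3LYP-D3(BJ)/def2-SVP this step's barrier goes from 87.6 kcal/mol to 81.4 kcal/mol: by -6.2 kcal/mol. Among the 44 steps of its class computed alike the median move is -6.6 kcal/mol; between -7.7 kcal/mol and -5.5 kcal/mol lie eight of ten: this step lies inside that span. The barrier at B3LYP-D3(BJ)/def2-SVP of a next step computed alike is estimated by its barrier at B3LYP/def2-SVP with the class's median added, give or take 1.1 kcal/mol: it held in eight of ten or more of these steps. This step's own barriers, 87.6 kcal/mol at B3LYP/def2-SVP and 81.4 kcal/mol at B3LYP-D3(BJ)/def2-SVP, differ by 6.2 kcal/mol; the class's median added gives a sum of 81.0 kcal/mol, 0.4 kcal/mol away: within the allowance. The 44 steps counted include this step.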